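Which bonds have to be made and which broken in `C[N:5]1[C:8](=[O:4])[C:6](=O)[C:3](Cl)=[C:7]1Br>>C/[N:5]=[C:7](\Br)[C:3](Cl)=[C:6]=O.[C-:8]#[O+:4]`? Read the drawing with me. You have a five-membered ring of N5, C8, C6, C3 and C7, with a methyl group on N5, a chlorine on C3 and a bromine on C7. Two bonds break, N5-C8 and C8-C6, and that frees C8 with its oxygen O4 as `[C-]#[O+]`. Nothing new forms between atoms that stood apart. What happens to the rest? The ring is open, N5-C7 rises to a double bond, C3-C7 drops to a single bond and C6-C3 rises to a double bond, which leaves you with `C/N=C(\Br)C(Cl)=C=O`, while C8-O4 rises to a triple bond in the freed fragment. The step drawn here, read from left to right, is a loss of carbon monoxide from a pyrrole-2,3-dione to an imidoylketene.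

Now, where does your geometry come from? The saddle point and the minima on both sides were optimised at B3LYP-D3(BJ)/def2-SVP, and every other level you will meet here is a single point on those geometries. That leaves two open questions for you. How far does the barrier differ from one level to the next? And what does it read at each of them? Before any number, you need the convention. The level is B3LYP-D3(BJ)/def2-SVP in the gas phase, the energies are given in electronic energy and a barrier is counted from the reactant at its lowest located minimum, unless something else is named.

Take the shifts one level at a time, each counted from the level of the geometry. What does the first single point do to the barrier? In electronic energy in the gas phase, the change from B3LYP-D3(BJ)/def2-SVP to B3LYP/6-31G(d)//B3LYP-D3(BJ)/def2-SVP lowers the barrier, counted from the reactant at its lowest located minimum, by 2.2 kcal/mol. Next come the two levels that share one basis set. Where does the first of that pair leave you? In electronic energy in the gas phase, the change from B3LYP-D3(BJ)/def2-SVP to M06-2X/def2-TZVP//B3LYP-D3(BJ)/def2-SVP moves the barrier, counted from the reactant at its lowest located minimum, by 0.8 kcal/mol: the two values count as about the same. And the second of the pair? In electronic energy in the gas phase, the change from B3LYP-D3(BJ)/def2-SVP to PBE0-D3(BJ)/def2-TZVP//B3LYP-D3(BJ)/def2-SVP raises the barrier, counted from the reactant at its lowest located minimum, by 4.5 kcal/mol. One level remains, and it shares its basis set with the geometry's own level. What does it do? In electronic energy in the gas phase, the change from B3LYP-D3(BJ)/def2-SVP to ωB97X-D/def2-SVP//B3LYP-D3(BJ)/def2-SVP raises the barrier, counted from the reactant at its lowest located minimum, by 7.1 kcal/mol.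

With the shifts in hand, you can turn to the barriers themselves, taken in the same order of levels. How high is the saddle point above the reactant each time? Level after level on the same structures (the saddle point and the minima on both sides, from B3LYP-D3(BJ)/def2-SVP), the barrier in electronic energy above the reactant at its lowest located minimum in the gas phase reads 43.3 kcal/mol at B3LYP-D3(BJ)/def2-SVP, 41.1 kcal/mol at B3LYP/6-31G(d), 42.5 kcal/mol at M06-2X/def2-TZVP, 47.8 kcal/mol at PBE0-D3(BJ)/def2-TZVP and 50.4 kcal/mol at ωB97X-D/def2-SVP.

Now the other end of the path: what separates the ring from the two products? Keep the same order of levels. You begin with a reaction energy of 36.9 kcal/mol at B3LYP-D3(BJ)/def2-SVP in the gas phase, in electronic energy, between the separate, relaxed molecules of the two sides. The first single point gives a reaction energy of 31.0 kcal/mol at B3LYP/6-31G(d)//B3LYP-D3(BJ)/def2-SVP in the gas phase, in electronic energy, between the separate, relaxed molecules of the two sides. The pair that shares a basis set gives a reaction energy of 28.8 kcal/mol at M06-2X/def2-TZVP//B3LYP-D3(BJ)/def2-SVP in the gas phase, in electronic energy, between the separate, relaxed molecules of the two sides and a reaction energy of 39.6 kcal/mol at PBE0-D3(BJ)/def2-TZVP//B3LYP-D3(BJ)/def2-SVP in the gas phase, in electronic energy, between the separate, relaxed molecules of the two sides. The remaining level closes the case with a reaction energy of 39.9 kcal/mol at ωB97X-D/def2-SVP//B3LYP-D3(BJ)/def2-SVP in the gas phase, in electronic energy, between the separate, relaxed molecules of the two sides.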